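`O=c1o[cH:8][cH:5][cH:9][c:7]1C(F)(F)F.FC(F)[C:4]#[CH:2]`

I fix on one position: C7. Four groups are tried there, and I take them in this order: trifluoromethyl, fluoro, chloro, trimethylsilyl. The four rings are `O=c1occcc1C(F)(F)F`, `O=c1occcc1F`, `O=c1occcc1Cl` and `C[Si](C)(C)c1cccoc1=O`. Each meets the same partner, `C#CC(F)F`. I write out the trifluoromethyl case with its labels: `O=c1o[cH:8][cH:5][cH:9][c:7]1C(F)(F)F.FC(F)[C:4]#[CH:2]>>O=C1O[C@H:8]2[CH:5]=[CH:9][C@:7]1(C(F)(F)F)[C:4](C(F)F)=[CH:2]2`.

Now I read the drawing. The ring holds six atoms: five carbons and one oxygen. One of those carbons is the carbonyl carbon, and it sits between the ring oxygen and C7. C8 stands on the other side of the ring oxygen and carries a hydrogen. C9 and C5 lie between C7 and C8. In the alkyne, C4 bears the difluoromethyl group and C2 bears a hydrogen.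

Next, the bonds. Two bonds form: C7-C4 and C8-C2. No bond breaks as drawn. The same two bonds form in all four members. In the ring, C7-C9 drops to a single bond and C5-C8 drops to a single bond. C9-C5 rises to a double bond. In the partner, C4-C2 drops to a double bond. The carbonyl carbon and the ring oxygen still link C7 and C8 in the product, so the drawn product is bridged.

What differs? One group, and I can place it exactly. It stands directly on C7, one of the atoms that takes a new bond. C8, the other such atom in the ring, carries a hydrogen in every member. I sort the four by the atom attached to C7. Fluoro and chloro put a halogen atom there. Trifluoromethyl and trimethylsilyl put an atom with three further substituents there: a carbon with three fluorines, a silicon with three methyl groups.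

That gives me my questions. How high is the barrier for each group? Which other quantity changes along with it? I will test one quantity at a time: the reaction energy, the lengths of the two new bonds, then the charges.

Barriers now. Barriers are counted from the separated molecules; unless something else is named they are given in electronic energy, in the gas phase, at ωB97M-V/def2-TZVP//B3LYP-D3(BJ)/def2-SVP. In the calculation, in rising order of the barrier in electronic energy above the separated molecules at ωB97M-V/def2-TZVP//B3LYP-D3(BJ)/def2-SVP in the gas phase: the fluoro member, 19.4 kcal/mol; the chloro member, 20.9 kcal/mol; the trimethylsilyl member, 22.0 kcal/mol, and the trifluoromethyl member, 22.6 kcal/mol, about the same. Across the four I have a range of 3.2 kcal/mol between the lowest and the highest value of the barrier in electronic energy above the separated molecules at ωB97M-V/def2-TZVP//B3LYP-D3(BJ)/def2-SVP in the gas phase in the series. Beside it stands a range of 2.5 kcal/mol between the lowest and the highest value of the barrier in electronic energy above the separated molecules at B3LYP-D3(BJ)/def2-SVP in the gas phase in the series.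

Now the reaction energies. Computed for all four, in rising order of the reaction energy in electronic energy between the separate, relaxed molecules of the two sides at ωB97M-V/def2-TZVP//B3LYP-D3(BJ)/def2-SVP in the gas phase: the fluoro member, -43.9 kcal/mol; the chloro member, -41.8 kcal/mol, and the trifluoromethyl member, -41.3 kcal/mol, about the same; the trimethylsilyl member, -39.4 kcal/mol. Does the reaction energy go along with the barrier here? Among the four members, in every pair that differs in both, the lower barrier in electronic energy above the separated molecules at ωB97M-V/def2-TZVP//B3LYP-D3(BJ)/def2-SVP in the gas phase goes with the lower reaction energy between the separate, relaxed molecules of the two sides; in one further pair the barrier differs though the reaction energy does not.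

Now the saddle point itself. Before I go on, I pin down two terms. By bond order is meant the Wiberg bond order in the IAO basis, by charge the IAO charge, at B3LYP-D3(BJ)/def2-SVP. How far along the path does the saddle point lie? The transition state is early in all four members.

I want the two new bonds there, one at a time. For C7-C4, the optimised structures give this: in rising order of the length of C7-C4 at the transition state: the fluoro member, 2.33 Å; the chloro member, 2.41 Å, and the trifluoromethyl member, 2.42 Å, and the trimethylsilyl member, 2.43 Å, about the same. I turn to C8-C2. Here, in rising order of the length of C8-C2 at the transition state: the chloro member, 2.08 Å, and the trifluoromethyl member, 2.09 Å, and the trimethylsilyl member, 2.09 Å, about the same; the fluoro member, 2.15 Å. Each member also sets its two distances side by side, and I take two of them. For the fluoro member, C8-C2 at the transition state of the fluoro member, 2.15 Å, is shorter than C7-C4, 2.33 Å. For the chloro member, C7-C4 at the transition state of the chloro member, 2.41 Å, is longer than C8-C2, 2.08 Å.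

Charges are the last thing on my list. I begin in the partner. At C2 I read -0.18 e on C2 at the transition state of the fluoro member, and beside it -0.18 e on C2 at the transition state of the trifluoromethyl member. I step to C4. There the calculation has -0.08 e on C4 at the transition state of the fluoro member and -0.06 e on C4 at the transition state of the chloro member. The other two members carry -0.05 e on C4 at the transition state of the trifluoromethyl member and -0.07 e on C4 at the transition state of the trimethylsilyl member. I cross to the ring and look at C8. I find 0.09 e on C8 at the transition state of the fluoro member and 0.10 e on C8 at the transition state of the chloro member. The remaining two have 0.12 e on C8 at the transition state of the trifluoromethyl member and 0.11 e on C8 at the transition state of the trimethylsilyl member.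

That leaves the atom that bears the group. On C7, in rising order of the charge on C7 at the transition state: the trimethylsilyl member, -0.31 e; the trifluoromethyl member, -0.12 e; the chloro member, -0.08 e; the fluoro member, 0.23 e. Does the charge on C7 go along with the barrier here? Among the four members, in every pair that differs in both, the lower barrier in electronic energy above the separated molecules at ωB97M-V/def2-TZVP//B3LYP-D3(BJ)/def2-SVP in the gas phase goes with the more positive charge on C7 at the transition state.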